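What happens between these two molecules, atom by atom, and how high is the barrier of this step?

Start with the groups on the reacting atoms, as the drawing gives them: `C[N-:7][N+:2]#[C:8]C(F)(F)F.FC(F)(F)[C:9]#[CH:5]>>C[n:7]1[n:2][c:8](C(F)(F)F)[c:9](C(F)(F)F)[cH:5]1`.

As drawn, from left to right, this step is a 1,3-dipolar cycloaddition of a nitrile imine to an alkyne.

In `C[N-:7][N+:2]#[C:8]C(F)(F)F`, a methyl group sits on N7, which carries the formal negative charge. N7 is joined by a single bond to N2, which carries the formal positive charge, and N2 is joined by a triple bond to C8. C8 bears a trifluoromethyl group, so each end of this three-atom chain carries a substituent.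

In `[CH:5]#[C:9]C(F)(F)F`, C9 and C5 are the two carbons of the triple bond. C9 bears the second trifluoromethyl group, and C5 bears a hydrogen atom.

Now see which ends meet. Two bonds form between the molecules: C8-C9 and N7-C5. The carbon with the trifluoromethyl group in the nitrile imine meets the alkyne carbon with the other trifluoromethyl group, and the nitrogen with the methyl group meets the alkyne carbon with the hydrogen. At the saddle point the reacting atoms N7, N2, C8, C9 and C5 form a ring of five atoms.

C8-N2, a triple bond in the nitrile imine, and C9-C5, a triple bond in the alkyne, each appear as a double bond in a drawing of the product with alternating bonds.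

What is new in `C[n:7]1[cH:5][c:9](C(F)(F)F)[c:8](C(F)(F)F)[n:2]1` is a five-membered ring of two nitrogens and three carbons, with no formal charges drawn. N7 bears the methyl group, C8 and C9 each bear a trifluoromethyl group, and C5 bears the hydrogen.

On geometries from B3LYP-D3(BJ)/def2-SVP throughout: electronic energies in the gas phase, with barriers from the complex of the two partners.

Counted from the separated molecules this step's barrier at B3LYP-D3(BJ)/def2-SVP is 0.6 kcal/mol: the two first bind to a complex 5.1 kcal/mol below them, and it is from that complex that the climb to the saddle point starts; so the barriers here count from it.

The depth of the complex is no sharp number here: in a double-zeta basis close partners borrow each other's basis functions, and that lowers both the complex and the transition state by a few kcal/mol against the separated molecules.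

At B3LYP-D3(BJ)/def2-SVP this step's barrier is 5.7 kcal/mol, at ωB97M-V/def2-TZVP 7.9 kcal/mol: a move by +2.2 kcal/mol.

For that change the class's median is +1.8 kcal/mol over 153 steps computed alike; eight of ten lie between +0.7 kcal/mol and +2.9 kcal/mol; this step lies inside that span.

In eight of ten or more of these steps the class's median, added to the barrier at B3LYP-D3(BJ)/def2-SVP, gave the barrier at ωB97M-V/def2-TZVP to within 1.1 kcal/mol: on a next step of the class computed alike allow for that much.

For this step too the sum came within the allowance: 7.5 kcal/mol, 0.4 kcal/mol from its barrier at ωB97M-V/def2-TZVP; without the median added the miss is 2.2 kcal/mol; this step is itself among the 153 steps counted.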